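`COc1cccc([SiH2:5][N:1](C)[C:9](C)=[O:2])c1`

Silicon, Si5, carries two hydrogens and a phenyl ring with a methoxy group meta to it, and its remaining bond goes to N1. N1 also bears a methyl group and the acetyl carbon C9, which holds a second methyl group and the carbonyl oxygen O2. The chain Si5, N1, C9, O2 thus links silicon to the carbonyl oxygen. The reaction as drawn is `COc1cccc([SiH2:5][N:1](C)[C:9](C)=[O:2])c1>>COc1cccc([SiH2:5][O:2]/[C:9](C)=[N:1]/C)c1`. As drawn, from left to right, this step is a 1,3-shift of a silyl group from nitrogen to oxygen. Si5-O2 forms and Si5-N1 breaks. C9-O2 drops to a single bond and N1-C9 rises to a double bond.

From the structures one would expect silicon to bind N1 and O2 at once at the saddle. The forecaster argued that the delocalized amide should place O2 well for attack at silicon. Because silicon could hold both partners at once, the forecaster expected the silicon-oxygen bond to change earlier than the silicon-nitrogen bond. A late transition state should then result, since the changes in N1-C9 and C9-O2 were expected to lag and to complete as nitrogen departed. One stage with one saddle and no intermediate should connect the two ends. The forecaster reasoned that the ring closed at the saddle and the partial loss of amide delocalization should set the barrier.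

For what comes next, the level is B3LYP-D3(BJ)/def2-SVP in the gas phase, the energies are given in electronic energy and a barrier is counted from the minimum at the reactant end of the path, unless something else is named. The bond orders are of Wiberg's kind, in the IAO basis. The bonds to look at are Si5-O2 and Si5-N1: the point at 1% of the stretch of the path in which the bonds change has an electronic energy at B3LYP-D3(BJ)/def2-SVP in the gas phase of 4.2 kcal/mol above the minimum at the reactant end of the path, with 2.52 Å for Si5-O2 (bond order 0.09), 1.81 Å for Si5-N1 (0.74).

Where does the transition state lie? 51% of the stretch of the path in which the bonds change lies before the transition state. And how do Si5-O2 and Si5-N1 stand around that place? The point at 51% of the stretch of the path in which the bonds change has an electronic energy at B3LYP-D3(BJ)/def2-SVP in the gas phase of 14.0 kcal/mol above the minimum at the reactant end of the path, with 1.91 Å for Si5-O2 (bond order 0.46), 2.04 Å for Si5-N1 (0.44). The blind forecast that the transition state would be late does not hold: at the transition state the two forming and breaking bonds stand, on average, at 55% of their change in bond order; under 40% counts as early and over 60% as late, so it is central; the per cent of the stretch measures something else, the place on the way.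

How high is the saddle? One answer is a barrier that comes to 11.6 kcal/mol above the minimum at the reactant end of the path, in electronic energy at ωB97M-V/def2-TZVP//B3LYP-D3(BJ)/def2-SVP in the gas phase. The path's own profile has a barrier that comes to 14.0 kcal/mol above the minimum at the reactant end of the path, in electronic energy at B3LYP-D3(BJ)/def2-SVP in the gas phase. The blind forecast of 25.0 kcal/mol for the barrier in electronic energy above the minimum at the reactant end of the path at B3LYP-D3(BJ)/def2-SVP in the gas phase came out 11.0 kcal/mol too high.

Do Si5-O2 and Si5-N1 change in sequence or in step? The blind forecast that Si5-O2 would change before Si5-N1 along the path has the numbers leaning for it: they put Si5-O2 ahead at the transition state, though not by enough on every measure for a firm call.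

Once more the bonds to look at are Si5-O2 and Si5-N1: the point at 98% of the stretch of the path in which the bonds change has an electronic energy at B3LYP-D3(BJ)/def2-SVP in the gas phase of 7.8 kcal/mol above the minimum at the reactant end of the path, with 1.74 Å for Si5-O2 (bond order 0.69), 2.54 Å for Si5-N1 (0.12). At 98% of that stretch the path is not yet at its end: the energy there lies 2.4 kcal/mol above the minimum at the product end of the path. The calculation gives a reaction energy of 5.4 kcal/mol between the minima at the two ends of the path, in electronic energy at B3LYP-D3(BJ)/def2-SVP in the gas phase.

What shape has the path as a whole? The blind forecast that the path would run in one stage does not hold: the path runs in two stages through a single transition state, with no minimum between them.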